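The bonds to be made and broken can be read straight off `CS(=O)(=O)n1[cH:1][cH:9][cH:6][cH:8]1.CC/[CH:3]=[N:5]/C>>CC[C@@H:3]1[C@@H:1]2N(S(C)(=O)=O)[C@@H:8]([CH:6]=[CH:9]2)[N:5]1C`. C1-C3 forms and C8-N5 forms, and the drawing shows no bond that breaks outright. What has to change besides is the bonding around them: C3-N5 drops to a single bond, C1-C9 drops to a single bond, C6-C8 drops to a single bond, and C9-C6 rises to a double bond. The five-membered ring of `CS(=O)(=O)n1[cH:1][cH:9][cH:6][cH:8]1` carries a methylsulfonyl group on its nitrogen, and that nitrogen stays bonded to C1 and C8. The other molecule, `CC/[CH:3]=[N:5]/C`, brings C3 with its ethyl group and N5 with its methyl group. In `CC[C@@H:3]1[C@H:1]2[CH:9]=[CH:6][C@@H:8]([N:5]1C)N2S(C)(=O)=O` the atoms C1, C3, N5, C8, C6 and C9 make up a six-membered ring, bridged by the sulfonyl-bearing nitrogen.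

As drawn, from left to right, this step is a hetero-Diels-Alder reaction of a diene with a heterodienophile.

A barrier for this step is a barrier at some level, so the level comes before any number. The saddle point and the minima on both sides were optimised at B3LYP-D3(BJ)/def2-SVP, in gas phase, and every other level here is a single point on those geometries. At that saddle point the reacting atoms form a ring of six atoms, and the structure is exo, with ethyl as the reference group.

Two questions stay open. How far does the barrier differ from level to level? And how far does the reaction energy? The terms have to be fixed at the outset: unless something else is named, barriers are counted from the separated molecules and given in electronic energy, in the gas phase, at B3LYP-D3(BJ)/def2-SVP.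

What has to be known next is the size and sign of each shift, so take the levels one at a time. With B3LYP-D3(BJ)/def2-SVP as the reference, B3LYP/6-31G(d)//B3LYP-D3(BJ)/def2-SVP gives a barrier, counted from the separated molecules, that is 12.3 kcal/mol higher, in electronic energy in the gas phase. Next comes the level that shares its functional with the reference and has another basis set. With B3LYP-D3(BJ)/def2-SVP as the reference, B3LYP-D3(BJ)/def2-TZVP//B3LYP-D3(BJ)/def2-SVP gives a barrier, counted from the separated molecules, that is 6.2 kcal/mol higher, in electronic energy in the gas phase. One level remains, with another functional on that same basis set. With B3LYP-D3(BJ)/def2-SVP as the reference, ωB97M-V/def2-TZVP//B3LYP-D3(BJ)/def2-SVP gives a barrier, counted from the separated molecules, that is 5.4 kcal/mol higher, in electronic energy in the gas phase.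

A shift still leaves open where the barrier actually stands, so the barriers themselves are needed, in the same order. The reference value is a barrier of 30.0 kcal/mol in electronic energy above the separated molecules at B3LYP-D3(BJ)/def2-SVP in the gas phase. The first single point gives a barrier of 42.3 kcal/mol in electronic energy above the separated molecules at B3LYP/6-31G(d)//B3LYP-D3(BJ)/def2-SVP in the gas phase. The second gives a barrier of 36.2 kcal/mol in electronic energy above the separated molecules at B3LYP-D3(BJ)/def2-TZVP//B3LYP-D3(BJ)/def2-SVP in the gas phase. The third gives a barrier of 35.4 kcal/mol in electronic energy above the separated molecules at ωB97M-V/def2-TZVP//B3LYP-D3(BJ)/def2-SVP in the gas phase.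

The second question still waits: what separates the two sides of the step once the molecules have relaxed? The reference value is a reaction energy of 4.6 kcal/mol in electronic energy between the separate, relaxed molecules of the two sides at B3LYP-D3(BJ)/def2-SVP in the gas phase. The first single point gives a reaction energy of 14.5 kcal/mol in electronic energy between the separate, relaxed molecules of the two sides at B3LYP/6-31G(d)//B3LYP-D3(BJ)/def2-SVP in the gas phase. The second gives a reaction energy of 11.9 kcal/mol in electronic energy between the separate, relaxed molecules of the two sides at B3LYP-D3(BJ)/def2-TZVP//B3LYP-D3(BJ)/def2-SVP in the gas phase. The third gives a reaction energy of 2.1 kcal/mol in electronic energy between the separate, relaxed molecules of the two sides at ωB97M-V/def2-TZVP//B3LYP-D3(BJ)/def2-SVP in the gas phase.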